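Which bonds have to be made and broken in `Clc1ccc([C:5](=[O:2])[SiH3:1])cc1>>Clc1ccc([C:5][O:2][SiH3:1])cc1`? Si1-O2 forms. Si1-C5 breaks. C5-O2 drops to a single bond.

As drawn, from left to right, this step is a 1,2-shift of silicon from carbon to oxygen in an acylsilane.

What is the reactant? It is one neutral molecule, drawn with no formal charge on any atom. C5 is a carbonyl carbon. It carries a double bond to O2, a single bond to Si1 and a single bond to a benzene ring. The ring has six carbon atoms and bears one chlorine atom, para to the carbonyl group.

What sits at the reacting atoms beyond these bonds? Si1 bears three hydrogens, and these are its only other neighbours. O2 is a terminal atom, bonded to C5 alone. C5 bears no hydrogen and no further group.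

Which parts of the molecule stand outside the change? The chlorine atom, the ring and the bond that joins the ring to C5 are drawn alike on both sides, and so are the three hydrogens on silicon. No atom enters or leaves, and one molecule stands on each side of the arrow, so reactant and product are isomers.

What is new in the product? O2 now bridges C5 and Si1, and silicon has oxygen as its heavy neighbour. C5 has lost its bond to silicon and is drawn as a carbene carbon, with two neighbours, O2 and the ring, and no formal charge.

Counted from the reactant at its lowest located minimum: electronic energies, gas phase, geometries from B3LYP-D3(BJ)/def2-SVP throughout. Between B3LYP-D3(BJ)/def2-SVP and ωB97M-V/def2-TZVP this step's barrier moves by -6.7 kcal/mol: from 34.9 kcal/mol to 28.2 kcal/mol. Of its class 41 steps are computed alike: for them that move has a median of -6.8 kcal/mol, and eight of ten lie between -7.7 kcal/mol and -6.7 kcal/mol: this step lies at the upper edge of that span. The barrier at B3LYP-D3(BJ)/def2-SVP with the class's median added came within 0.9 kcal/mol of the barrier at ωB97M-V/def2-TZVP in eight of ten or more of these steps: allow for as much on a next step of the class. This step's own sum, 28.1 kcal/mol, misses its barrier at ωB97M-V/def2-TZVP by 0.1 kcal/mol: within the allowance; without the median added the miss is 6.7 kcal/mol; this step is itself among the 41 steps counted.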